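As drawn, a dimethylamide group and a methyl group sit next to the reacting carbons of the step `C[C@H]1[C@H](C(=O)N(C)C)[C@@H:6]2[CH:4]=[CH:3][C@H:8]1[C:1](=O)[O:7]2>>O=[C:1]=[O:7].C[C@H]1[C@H](C(=O)N(C)C)[CH:6]=[CH:4][CH:3]=[CH:8]1`. The step drawn here, read from left to right, is a retro-Diels-Alder loss of carbon dioxide from the bicyclic adduct of a 2-pyrone and an alkene. The reactant, `C[C@H]1[C@H](C(=O)N(C)C)[C@@H:6]2[CH:4]=[CH:3][C@H:8]1[C:1](=O)[O:7]2`, is a bridged lactone in which three two-atom bridges join the bridgehead carbons C6 and C8. One bridge is the carbon-carbon double bond between C3 and C4, another is the lactone link of O7 and its carbonyl carbon C1, with O7 on C6 and C1 on C8, and the remaining one is a pair of saturated carbons. The dimethylamide group stands on the saturated carbon bonded to C6, and the methyl group on the saturated carbon bonded to C8. On the product side stand two separate molecules. One is `O=[C:1]=[O:7]`, carbon dioxide, built from C1, O7 and the carbonyl oxygen of the lactone. The other, `C[C@@H]1[CH:8]=[CH:3][CH:4]=[CH:6][C@H]1C(=O)N(C)C`, is a cyclohexadiene: a six-membered carbon ring with two conjugated double bonds. Two bonds are gone: C8-C1 breaks and C6-O7 breaks. No pair of atoms gains a bond that it lacked in the reactant. Among the bonds already there, C3-C4 drops to a single bond, C4-C6 and C8-C3 each rise to a double bond, and O7-C1 rises to a double bond. C6 and C8 are stereocentres in the reactant and alkene carbons in the product. The class is one in which one molecule becomes two; a reaction energy here is the product side's energy less the reactant side's, taken between the separate, relaxed molecules of the two sides; geometries, harmonic frequencies and energies are all computed at B3LYP-D3(BJ)/def2-SVP in the gas phase; 298.15 K, every species an ideal gas at 1 atm. A correction of -15.5 kcal/mol leads from this step's reaction energy of -2.3 kcal/mol in electronic energy to -17.8 kcal/mol in free energy. -13.0 kcal/mol is the entropy term by itself: splitting one molecule into two trades vibration for translation and rotation; the remaining -2.5 kcal/mol of the correction comes from zero-point energy and thermal enthalpy. Over 8,144 computed steps of every class in which one molecule becomes two (up to 24 non-hydrogen atoms), the corrections have their median at -15.1 kcal/mol; -17.1 kcal/mol to -13.3 kcal/mol holds four in five; where no class is known, take 15.1 kcal/mol off the electronic reaction energy and keep a margin of 2.0 kcal/mol. That margin comes from the steps counted, most of which lose a small molecule, and does not hold for every class: many steps that split a molecule take off about 18 kcal/mol. The 384 steps counted for this class have their median correction at -15.2 kcal/mol, and four in five of the corrections lie between -15.6 kcal/mol and -14.8 kcal/mol; the step told here stands inside that range. On a further step of the class the estimate of the reaction energy in free energy is its electronic reaction energy less 15.2 kcal/mol, give or take 0.4 kcal/mol, that range's farthest reach from its median; it is the correction's spread that the margin measures: how accurate the reaction energy is at this level is another matter. Here the rule by the count of molecules yields -17.4 kcal/mol and the calculation -17.8 kcal/mol: a gap of 0.4 kcal/mol, inside that rule's margin of 2.0 kcal/mol. The class's rule, worked likewise: -2.3 kcal/mol less 15.2 kcal/mol gives -17.5 kcal/mol, 0.3 kcal/mol from the computed -17.8 kcal/mol, inside the class's margin of 0.4 kcal/mol; on this step the class's rule is the closer of the two.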